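`N#C[C:5]1=[C:7](c2ccccc2Cl)[O:10][C:4](=[O:2])[C:6]1=[O:9]`

Note to self: structures before numbers. The reactant is a five-membered ring with one oxygen in the ring. C4 carries the carbonyl oxygen O2 and sits between the ring oxygen O10 and C6, and C6 carries the second carbonyl oxygen, O9. The cyano group stands on C5, next to C6, and the chlorophenyl group stands on C7, next to O10. Neither group stands on C4. The whole step as drawn: `N#C[C:5]1=[C:7](c2ccccc2Cl)[O:10][C:4](=[O:2])[C:6]1=[O:9]>>N#C[C:5]([C:7](c1ccccc1Cl)=[O:10])=[C:6]=[O:9].[C-:4]#[O+:2]`.

The step drawn here, read from left to right, is a loss of carbon monoxide from a furan-2,3-dione to an alpha-oxoketene.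

Reading the two sides against each other, O10-C4 breaks and C4-C6 breaks, and C4 leaves with O2. C5-C7 drops to a single bond. O10-C7 rises to a double bond, C6-C5 rises to a double bond, and C4-O2 rises to a triple bond.

The saddle point and the minima on both sides were optimised at B3LYP-D3(BJ)/def2-SVP, and every other level here is a single point on those structures. Open questions: how high is the barrier of this step, what does each level give for it, and how far does each one stand from the level of the geometry?

The setting, unless another is named: electronic energy, B3LYP-D3(BJ)/def2-SVP, the gas phase, with a barrier measured from the reactant at its lowest located minimum. For the level of the geometry itself, the calculation gives a barrier that comes to 28.9 kcal/mol above the reactant at its lowest located minimum, in electronic energy at B3LYP-D3(BJ)/def2-SVP in the gas phase. The first single point brings a barrier that comes to 29.8 kcal/mol above the reactant at its lowest located minimum, in electronic energy at B3LYP/def2-SVP//B3LYP-D3(BJ)/def2-SVP in the gas phase. Next in line stands a barrier that comes to 26.4 kcal/mol above the reactant at its lowest located minimum, in electronic energy at M06-2X/6-311+G(d,p)//B3LYP-D3(BJ)/def2-SVP in the gas phase. With a change of basis set comes a barrier that comes to 27.8 kcal/mol above the reactant at its lowest located minimum, in electronic energy at M06-2X/def2-TZVP//B3LYP-D3(BJ)/def2-SVP in the gas phase. The last single point has a barrier that comes to 28.7 kcal/mol above the reactant at its lowest located minimum, in electronic energy at ωB97X-D/def2-TZVP//B3LYP-D3(BJ)/def2-SVP in the gas phase.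

Now the energy between the two ends of the step, with the alpha-oxoketene and carbon monoxide on the right. The level of the geometry has a 23.7 kcal/mol reaction energy between the separate, relaxed molecules of the two sides, in electronic energy at B3LYP-D3(BJ)/def2-SVP in the gas phase. The first single point brings a 20.9 kcal/mol reaction energy between the separate, relaxed molecules of the two sides, in electronic energy at B3LYP/def2-SVP//B3LYP-D3(BJ)/def2-SVP in the gas phase. Next stands a 13.7 kcal/mol reaction energy between the separate, relaxed molecules of the two sides, in electronic energy at M06-2X/6-311+G(d,p)//B3LYP-D3(BJ)/def2-SVP in the gas phase. Then comes a 15.1 kcal/mol reaction energy between the separate, relaxed molecules of the two sides, in electronic energy at M06-2X/def2-TZVP//B3LYP-D3(BJ)/def2-SVP in the gas phase. The last single point has a 16.8 kcal/mol reaction energy between the separate, relaxed molecules of the two sides, in electronic energy at ωB97X-D/def2-TZVP//B3LYP-D3(BJ)/def2-SVP in the gas phase.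

What remains is the distance of each barrier from the level of the geometry, in the same order of levels. Set against B3LYP-D3(BJ)/def2-SVP, B3LYP/def2-SVP//B3LYP-D3(BJ)/def2-SVP moves the barrier, counted from the reactant at its lowest located minimum, by 0.9 kcal/mol: the two values count as about the same; both barriers are in electronic energy in the gas phase. Next, set against B3LYP-D3(BJ)/def2-SVP, M06-2X/6-311+G(d,p)//B3LYP-D3(BJ)/def2-SVP lowers the barrier, counted from the reactant at its lowest located minimum, by 2.5 kcal/mol; both barriers are in electronic energy in the gas phase. Then, set against B3LYP-D3(BJ)/def2-SVP, M06-2X/def2-TZVP//B3LYP-D3(BJ)/def2-SVP lowers the barrier, counted from the reactant at its lowest located minimum, by 1.1 kcal/mol; both barriers are in electronic energy in the gas phase. And for the last one, set against B3LYP-D3(BJ)/def2-SVP, ωB97X-D/def2-TZVP//B3LYP-D3(BJ)/def2-SVP moves the barrier, counted from the reactant at its lowest located minimum, by 0.2 kcal/mol: the two values count as about the same; both barriers are in electronic energy in the gas phase.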